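`CO[c:4]1o[cH:7][cH:6][cH:2]1.C/[N:1]=[CH:3]/c1ccoc1`

A ring of six atoms, C4, C2, C6 and C7 from one molecule with N1 and C3 from the other, is where the bonds change in the step `CO[c:4]1o[cH:7][cH:6][cH:2]1.C/[N:1]=[CH:3]/c1ccoc1>>CO[C@@:4]12O[C@@H:7]([CH:6]=[CH:2]1)[N:1](C)[C@H:3]2c1ccoc1`. The step drawn here, read from left to right, is a hetero-Diels-Alder reaction of a diene with a heterodienophile. In `CO[c:4]1[cH:2][cH:6][cH:7]o1` a methoxy group stands on C4, and C7 is the other carbon joined to the ring oxygen. In `C/[N:1]=[CH:3]/c1ccoc1` N1 carries a methyl group and a double bond to C3, and C3 bears a second ring of five atoms. Two bonds form. C4-C3 forms at the carbon with the methoxy group, and C7-N1 forms at the carbon across the ring oxygen. C4-C2 drops to a single bond, C6-C7 drops to a single bond, C3-N1 drops to a single bond, and C2-C6 rises to a double bond. The ring oxygen of the product `CO[C@:4]12[CH:2]=[CH:6][C@H:7](O1)[N:1](C)[C@H:3]2c1ccoc1` bridges C4 and C7. The transition state of this path is endo.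

How high is the barrier at this saddle point, from which starting point is it counted, and what does the choice of energy method do to the number? Unless something else is named, barriers are counted from the separated molecules and given in electronic energy, in the gas phase, at ωB97M-V/def2-TZVP//B3LYP-D3(BJ)/def2-SVP. For this step the calculation finds a barrier of 30.9 kcal/mol at ωB97M-V/def2-TZVP//B3LYP-D3(BJ)/def2-SVP in the gas phase, in electronic energy, above the separated molecules. The two molecules also form a complex at the reactant end of the path, and this minimum is a starting point of its own. The same saddle point then carries a barrier of 33.4 kcal/mol at ωB97M-V/def2-TZVP//B3LYP-D3(BJ)/def2-SVP in the gas phase, in electronic energy, above the complex of the two partners. How far apart do the two zeros lie at the level of the geometries? Counted from the complex of the two partners the barrier in electronic energy at B3LYP-D3(BJ)/def2-SVP in the gas phase is 4.7 kcal/mol higher than counted from the separated molecules. The depth of the complex is no sharp number here: in a double-zeta basis close partners borrow each other's basis functions, and that lowers both the complex and the transition state by a few kcal/mol against the separated molecules.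

The next question concerns the energy method, with the geometries held fixed. Side by side, the barrier in electronic energy above the separated molecules in the gas phase, always with the saddle point and the minima on both sides as optimised at B3LYP-D3(BJ)/def2-SVP, comes to 27.0 kcal/mol at B3LYP-D3(BJ)/def2-SVP, 37.5 kcal/mol at B3LYP/6-31G(d), 28.7 kcal/mol at M06-2X/6-311+G(d,p) and 30.9 kcal/mol at ωB97M-V/def2-TZVP. Each of the other methods can also be set against the level of the optimisation. For the first pair, from B3LYP-D3(BJ)/def2-SVP to B3LYP/6-31G(d)//B3LYP-D3(BJ)/def2-SVP the barrier, counted from the separated molecules, rises by 10.5 kcal/mol; both barriers are in electronic energy in the gas phase. For the second pair, from B3LYP-D3(BJ)/def2-SVP to M06-2X/6-311+G(d,p)//B3LYP-D3(BJ)/def2-SVP the barrier, counted from the separated molecules, rises by 1.7 kcal/mol; both barriers are in electronic energy in the gas phase.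

Where does the step lead? The path has a reaction energy of 5.9 kcal/mol at B3LYP-D3(BJ)/def2-SVP in the gas phase, in electronic energy, between the minima at the two ends of the path. The path also has a reaction energy of -1.3 kcal/mol at ωB97M-V/def2-TZVP//B3LYP-D3(BJ)/def2-SVP in the gas phase, in electronic energy, between the minima at the two ends of the path.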